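In `C[C:9](=[O:8])[C:6](c1ccco1)=[C:1]=[O:4].CO[C:7]#[CH:2]>>CO[c:7]1[o:8][c:9](C)[c:6](-c2ccco2)[c:1](=[O:4])[cH:2]1`, which bonds have to be made and broken, and what is the barrier of the step?

Nothing has to be broken outright, and two bonds have to be made, O8-C7 and C1-C2. The step drawn here, read from left to right, is a [4+2] cycloaddition of an alpha-oxoketene with an alkyne to a 4H-pyran-4-one.

Let us take the two molecules in turn. The ketene `C[C:9](=[O:8])[C:6](c1ccco1)=[C:1]=[O:4]` has C1 carrying O4 and doubly bonded to C6. C6 holds a furan ring, bonded through its carbon adjacent to the ring oxygen, and it also holds an acetyl group, whose carbonyl carbon is C9 and whose carbonyl oxygen is O8. The remaining substituent on C9 is a methyl group. The four atoms O8, C9, C6 and C1 form a chain, with a double bond between O8 and C9, a single bond between C9 and C6, and a double bond between C6 and C1.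

The alkyne `CO[C:7]#[CH:2]` is terminal. C7 and C2 share the triple bond, C7 carries a methoxy group through its oxygen, and C2 carries a hydrogen.

Now the changes, read off the drawings. O8, at one end of the chain, forms a new bond to C7. C1, at the other end, forms a new bond to C2. O8-C9 drops to a single bond. C9-C6 rises to a double bond. C6-C1 drops to a single bond. C7-C2 goes from a triple bond to a double bond.

In the product `CO[c:7]1[o:8][c:9](C)[c:6](-c2ccco2)[c:1](=[O:4])[cH:2]1`, the two new bonds close a six-membered ring of O8, C9, C6, C1, C2 and C7. O8 is now the ring oxygen, bonded to both C9 and C7, and C1 is the ring carbonyl carbon, bearing O4.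

B3LYP-D3(BJ)/def2-SVP, gas phase, for energies, geometries and harmonic frequencies alike; in this class two molecules meet at the saddle point, and both barriers count from the separated molecules. Vibrations keep half a quantum each even at absolute zero: the zero-point energy; its change on the way to the saddle point goes into the barrier. The barrier goes from 5.1 kcal/mol in electronic energy to 5.9 kcal/mol with zero-point energy: by +0.8 kcal/mol. 239 reactions of the class are counted: their median correction is +1.0 kcal/mol, and four of five run from +0.7 kcal/mol to +1.3 kcal/mol. A margin of 0.3 kcal/mol around the electronic barrier plus 1.0 kcal/mol took in at least four in five of these reactions: keep it for a further reaction. Here: 5.1 kcal/mol plus 1.0 kcal/mol makes 6.1 kcal/mol, against 5.9 kcal/mol computed: 0.2 kcal/mol apart, inside the margin.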